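Student: In this rearrangement, which bond goes when, and where on the way does the top of the hill sit?

Start with what is drawn. The reactant is `CCO[C@@H:5]([CH:9]=[CH2:3])[O:4][C:6](N(C)C)=[CH2:1]`. O4 is the bridge of the molecule. On one side it is bonded to C6, which carries a dimethylamino group and a double bond to the methylene end C1. On the other side it is bonded to C5, which carries an ethoxy group, a hydrogen and the vinyl group made of C9 and C3. The product is `CCO/[CH:5]=[CH:9]\[CH2:3][CH2:1][C:6](N(C)C)=[O:4]`. Comparing the two drawings, C1-C3 forms and O4-C5 breaks. C6-O4 rises to a double bond, and C5-C9 rises to a double bond. C1-C6 drops to a single bond, and C9-C3 drops to a single bond. The reacting atoms C1, C6, O4, C5, C9 and C3 form a ring of six atoms at the transition state, and the shape followed here is the boat.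

What would one expect from the drawings alone? The forecaster reasoned that the dimethylamino group on C6 would push electron density toward the C1 end and ease the making of the amide carbonyl. It thought that the ethoxy group on C5 would weaken the bond from O4 to C5. The forecaster argued that both groups should bring the barrier down, and it expected the boat shape to cost something again. The forecaster expected the cleavage to be easy, so the carbon-oxygen bond should stretch while the two carbon ends would still be apart. The transition state was expected to be central. The forecaster pictured no intermediate, so the path should run in one stage.

Now walk the path. Two conventions are needed: by bond order is meant the Wiberg bond order in the IAO basis, and the level is B3LYP-D3(BJ)/def2-SVP in the gas phase and the energies are given in electronic energy, unless something else is named; a barrier is counted from the minimum at the reactant end of the path.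

Look at the two ends of the six-atom array near the start of the stretch: at 3% of the stretch of the path in which the bonds change the electronic energy at B3LYP-D3(BJ)/def2-SVP in the gas phase is 7.6 kcal/mol above the minimum at the reactant end of the path, with C1-C3 at 2.92 Å (bond order 0.03), O4-C5 at 1.51 Å (0.82). Where is the summit? In the calculation, the transition state lies at 37% of the stretch of the path in which the bonds change. At the transition state, O4-C5 is further along than C1-C3. On the position of the summit, the blind forecast that the transition state would be central holds: judged by how far the bond changes have come, the transition state is central.

The height comes next. The path's own top corresponds to a barrier of 17.1 kcal/mol in electronic energy above the minimum at the reactant end of the path at B3LYP-D3(BJ)/def2-SVP in the gas phase. Beside it stands a barrier of 23.2 kcal/mol in electronic energy above the minimum at the reactant end of the path at ωB97M-V/def2-TZVP//B3LYP-D3(BJ)/def2-SVP in the gas phase. The blind forecast of 23.0 kcal/mol for the barrier in electronic energy above the minimum at the reactant end of the path at B3LYP-D3(BJ)/def2-SVP in the gas phase was 5.9 kcal/mol too high.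

Beyond the summit, keep your eye on the same two distances and on what remains of the link from O4: at 76% of the stretch of the path in which the bonds change the electronic energy at B3LYP-D3(BJ)/def2-SVP in the gas phase is 2.4 kcal/mol above the minimum at the reactant end of the path, with C1-C3 at 2.07 Å (bond order 0.70), O4-C5 at 2.33 Å (0.07).

How are the two changes spaced along the stretch? For the breaking bond, O4-C5 is half changed at 30% of the stretch of the path in which the bonds change. For the new bond, C1-C3 is half changed at 60% of that stretch. As to the sequence, the blind forecast that O4-C5 would change before C1-C3 along the path holds: along the path C1-C3 lags behind O4-C5. Concerning the profile as a whole, the forecast that the path would run in one stage holds: the path has a single stage.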